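`CC[S@:7](=O)[O:2][CH2:9][C:5]#[C:3]c1c(F)c(F)c(F)c(F)c1F`

C3-S7 forms as a new bond in the reaction `CC[S@:7](=O)[O:2][CH2:9][C:5]#[C:3]c1c(F)c(F)c(F)c(F)c1F>>CC[S@:7](=O)(=[O:2])[C:3](c1c(F)c(F)c(F)c(F)c1F)=[C:5]=[CH2:9]`. C9-O2 breaks in the same reaction. As drawn, from left to right, this step is a [2,3] rearrangement of a propargyl sulfinate to an allenyl sulfone. In the reactant, `CC[S@:7](=O)[O:2][CH2:9][C:5]#[C:3]c1c(F)c(F)c(F)c(F)c1F`, S7 carries an ethyl group, a doubly bonded oxygen and the singly bonded O2, and the sulfur centre is drawn with a defined configuration. O2 links S7 to C9, a methylene carbon with two hydrogens. C9 is bonded to C5, and C5 is joined to C3 by a triple bond. C3 carries a pentafluorophenyl group, an aryl ring with a fluorine atom on each of its five open positions. In the product, `[CH2:9]=[C:5]=[C:3](c1c(F)c(F)c(F)c(F)c1F)[S:7](=O)(=[O:2])CC`, C3 carries S7 beside the pentafluorophenyl group. S7 there bears the ethyl group and two doubly bonded oxygens, one of which is O2, and O2-S7 rises to a double bond. C5-C9 rises to a double bond as well, and C9 stands as a terminal methylene. C3-C5, drawn triple in the reactant, is drawn double in the product. C5 thereby has two double bonds, one to C3 and one to C9, and these three carbons make up the allene unit. At the saddle point the reacting atoms S7, O2, C9, C5 and C3 form a ring of five atoms. The structures are the gas-phase ones throughout, and a solvent model is laid on them in single-point calculations; every barrier is taken from the reactant at its lowest located minimum; one level serves throughout, B3LYP-D3(BJ)/def2-SVP, and the energies are electronic. For this step the calculation gives a barrier of 35.1 kcal/mol in the gas phase and of 33.7 kcal/mol in a conductor-like polarizable continuum model of toluene, and the shift is -1.4 kcal/mol. Across the 79 steps counted in this class, the median shift of the barrier is -1.0 kcal/mol; eight of ten lie between -1.6 kcal/mol and -0.7 kcal/mol; this step belongs to those counted and lies within that span. For a further step that belongs to this class, the barrier in the conductor-like model of toluene is estimated as the one in the gas phase less 1.0 kcal/mol; the margin on that is 0.6 kcal/mol, the span's greatest distance from the median; what the margin covers is the shift's spread among the counted steps, not a model's error; at 0.6 kcal/mol the margin is over half of the median's 1.0 kcal/mol: the rule says which way the barrier shifts rather than how far. Taking this step as the case, 35.1 kcal/mol less 1.0 kcal/mol is 34.1 kcal/mol, beside 33.7 kcal/mol computed in the conductor-like model of toluene; the gap, 0.4 kcal/mol, lies inside the margin; with nothing taken off the gap would be 1.4 kcal/mol. A basis as small as def2-SVP describes oxidised sulfur poorly. On the same geometries the more reliable ωB97M-V/def2-TZVP gives this step a gas-phase barrier of 27.3 kcal/mol.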